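Which bonds have to be made and broken in `Cl[C:9]#[N+:2][O-:5].FC(F)(F)[N:3]=[CH2:1]>>FC(F)(F)[N:3]1[C:9](Cl)=[N:2][O:5][CH2:1]1`? The step drawn here, read from left to right, is a 1,3-dipolar cycloaddition of a nitrile oxide to an imine.

Start with what you have on the left. `[O-:5][N+:2]#[C:9]Cl` is the nitrile oxide, and its reacting chain runs from C9 through N2 to O5. C9 carries the chlorine and is joined to N2 by a triple bond. N2 carries a formal positive charge, and O5, attached to N2 by a single bond, carries a formal negative charge. `[CH2:1]=[N:3]C(F)(F)F` is the imine. Its double bond joins N3 to C1. C1 is a methylene end with two hydrogens, and N3 carries the trifluoromethyl group.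

What has to be made? Two new bonds form, each joining one molecule to the other. C9-N3 forms between the carbon end of the nitrile oxide and the nitrogen of the imine. O5-C1 forms between the oxygen end of the nitrile oxide and the methylene end of the imine.

And what has to give way? You lose no atom from either molecule. C9-N2 goes from the triple bond of the drawing to a double bond. N3-C1 drops to a single bond. O5-N2 is drawn as a single bond on both sides of the arrow.

What is new on the right? `FC(F)(F)[N:3]1[CH2:1][O:5][N:2]=[C:9]1Cl` holds a five-membered ring of C1, N3, C9, N2 and O5, and the two formal charges are gone. C9 now bears the chlorine, N3 and N2. C1 keeps its two hydrogens and is bonded to both N3 and O5. N3 has three single bonds, to C1, to C9 and to the carbon of the trifluoromethyl group.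

Gas phase, electronic energies, barriers from the separated molecules; the geometries come from B3LYP-D3(BJ)/def2-SVP. +3.4 kcal/mol: by so much this step's barrier moves from B3LYP-D3(BJ)/def2-SVP, 3.6 kcal/mol, to ωB97M-V/def2-TZVP, 7.0 kcal/mol. Over 57 steps of the class, computed alike, that change has a median of +4.3 kcal/mol; its middle eight tenths run from +3.4 kcal/mol to +5.4 kcal/mol: this step lies at the lower edge of that span. Add the class's median to a barrier at B3LYP-D3(BJ)/def2-SVP: in eight of ten or more of these steps the sum lay within 1.1 kcal/mol of the barrier at ωB97M-V/def2-TZVP; on a next step of the class allow for as much. For this step too the sum came within the allowance: 7.9 kcal/mol, 0.9 kcal/mol from its barrier at ωB97M-V/def2-TZVP; with nothing added the two barriers lie 3.4 kcal/mol apart; this step is itself among the 57 steps counted.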